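`[H]/N=[C:4](/C)[CH2:5]/[CH:8]=[NH+:2]\[CH-:3]N`

Two sigma bonds carry this step: C3-C4 forms and C4-C5 breaks. The reactant `[H]/N=[C:4](/C)[CH2:5]/[CH:8]=[NH+:2]\[CH-:3]N` is drawn with a formal negative charge on C3 and a formal positive charge on N2, and C3 is linked through N2, C8 and C5 to the imine carbon C4. In the product `[H]/N=[C:4](/C)[CH:3](N)[NH:2][CH:8]=[CH2:5]` the imine carbon has left the methylene carbon C5 and is attached to C3, which now bears the amino group, the imine group and N2. Both formal charges are gone in the drawn product. C3-N2 stays a drawn single bond on both sides. The carbon-nitrogen double bond between C8 and N2 becomes a single bond in the drawing, and C8-C5 rises to a double bond, which leaves a terminal vinyl group on nitrogen. The whole change reads `[H]/N=[C:4](/C)[CH2:5]/[CH:8]=[NH+:2]\[CH-:3]N>>[H]/N=[C:4](/C)[CH:3](N)[NH:2][CH:8]=[CH2:5]`.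

The saddle point and the minima on both sides of it were optimised at B3LYP-D3(BJ)/def2-SVP in the gas phase; every other level discussed below is a single point on those structures. Three questions are open. How high is the barrier for moving the imine carbon from C5 to C3? How far does that number depend on the level chosen for the energy? What does removing the two formal charges return in energy?

On conventions, barriers are counted from the minimum at the reactant end of the path; unless something else is named they are given in electronic energy, in the gas phase, at B3LYP-D3(BJ)/def2-SVP. At the geometry's own level the migration meets a 19.9 kcal/mol barrier in electronic energy above the minimum at the reactant end of the path at B3LYP-D3(BJ)/def2-SVP in the gas phase. The energy change across the step comes out as a -26.2 kcal/mol reaction energy in electronic energy between the minima at the two ends of the path at B3LYP-D3(BJ)/def2-SVP in the gas phase.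

The levels are taken in the order of their names, starting with the one that keeps the basis set of the optimisation. The single points there yield a 21.8 kcal/mol barrier in electronic energy above the minimum at the reactant end of the path at B3LYP/def2-SVP//B3LYP-D3(BJ)/def2-SVP in the gas phase, and going from B3LYP-D3(BJ)/def2-SVP to B3LYP/def2-SVP//B3LYP-D3(BJ)/def2-SVP, in electronic energy in the gas phase, raises the barrier, counted from the minimum at the reactant end of the path, by 1.9 kcal/mol. For the step as a whole this level has a -25.0 kcal/mol reaction energy in electronic energy between the minima at the two ends of the path at B3LYP/def2-SVP//B3LYP-D3(BJ)/def2-SVP in the gas phase.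

Next come the two levels with the other basis set. One of them returns a 19.7 kcal/mol barrier in electronic energy above the minimum at the reactant end of the path at M06-2X/def2-TZVP//B3LYP-D3(BJ)/def2-SVP in the gas phase. As for the shift, going from B3LYP-D3(BJ)/def2-SVP to M06-2X/def2-TZVP//B3LYP-D3(BJ)/def2-SVP, in electronic energy in the gas phase, moves the barrier, counted from the minimum at the reactant end of the path, by 0.2 kcal/mol, which counts as about the same. Its value between the end points is a -30.6 kcal/mol reaction energy in electronic energy between the minima at the two ends of the path at M06-2X/def2-TZVP//B3LYP-D3(BJ)/def2-SVP in the gas phase.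

The remaining level assigns the saddle point a 19.2 kcal/mol barrier in electronic energy above the minimum at the reactant end of the path at ωB97M-V/def2-TZVP//B3LYP-D3(BJ)/def2-SVP in the gas phase. The two ends of the path are separated there by a -32.0 kcal/mol reaction energy in electronic energy between the minima at the two ends of the path at ωB97M-V/def2-TZVP//B3LYP-D3(BJ)/def2-SVP in the gas phase. Against the level of the optimisation, going from B3LYP-D3(BJ)/def2-SVP to ωB97M-V/def2-TZVP//B3LYP-D3(BJ)/def2-SVP, in electronic energy in the gas phase, moves the barrier, counted from the minimum at the reactant end of the path, by 0.7 kcal/mol, which counts as about the same.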